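`FC(F)(F)[C:5]#[N+:1][O-:6].CC[C:9](C)=[CH2:4]`

Student: How high is the barrier of this cycloaddition, and how does the number depend on the level that is quoted with it?

Tutor: Begin with the ring in which the bonds change. At the saddle point the reacting atoms O6, N1, C5, C4 and C9 form a ring of five atoms. Three of them come from `FC(F)(F)[C:5]#[N+:1][O-:6]`, where C5 carries the trifluoromethyl group, N1 bears the formal positive charge and O6 the negative one. The other two come from `CC[C:9](C)=[CH2:4]`, in which C4 is the methylene end and C9 carries a methyl and an ethyl group. Two bonds form: C5-C4 is a new bond, and O6-C9 is a new bond. The triple bond C5-N1 drops to a double bond, and C4-C9 drops to a single bond. The result is `CC[C@@:9]1(C)[O:6][N:1]=[C:5](C(F)(F)F)[CH2:4]1`.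

The saddle point and the minima on both sides were optimised at B3LYP-D3(BJ)/def2-SVP in the gas phase. Every other level named below is a single point on those structures. What does each level make of the barrier? What does it make of the reaction energy?

A convention comes before any energy: energies are given in electronic energy at B3LYP-D3(BJ)/def2-SVP in the gas phase, unless something else is named, and a barrier is counted from the separated molecules. For the climb to the saddle point, keeping the structures of the saddle point and of the minima on both sides as B3LYP-D3(BJ)/def2-SVP gave them, the barrier in electronic energy above the separated molecules in the gas phase is 5.2 kcal/mol at B3LYP-D3(BJ)/def2-SVP, 9.4 kcal/mol at M06-2X/6-311+G(d,p) and 8.7 kcal/mol at M06-2X/6-31G(d).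

Now the reaction energies. At the geometry's own level the ring closure comes with a -53.4 kcal/mol reaction energy in electronic energy between the separate, relaxed molecules of the two sides at B3LYP-D3(BJ)/def2-SVP in the gas phase. The next level assigns it a -61.6 kcal/mol reaction energy in electronic energy between the separate, relaxed molecules of the two sides at M06-2X/6-311+G(d,p)//B3LYP-D3(BJ)/def2-SVP in the gas phase. The remaining level yields a -64.7 kcal/mol reaction energy in electronic energy between the separate, relaxed molecules of the two sides at M06-2X/6-31G(d)//B3LYP-D3(BJ)/def2-SVP in the gas phase.

That leaves the shifts of the barrier against the level of the geometry, in the same order of levels. Set against B3LYP-D3(BJ)/def2-SVP, M06-2X/6-311+G(d,p)//B3LYP-D3(BJ)/def2-SVP raises the barrier, counted from the separated molecules, by 4.2 kcal/mol, both in electronic energy in the gas phase. Set against B3LYP-D3(BJ)/def2-SVP, M06-2X/6-31G(d)//B3LYP-D3(BJ)/def2-SVP raises the barrier, counted from the separated molecules, by 3.5 kcal/mol, both in electronic energy in the gas phase.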